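What does "the barrier" of `O=c1o[cH:8][cH:3][cH:5][cH:4]1.CN(C)C(=O)[C:9](C)=[CH2:6]>>CN(C)C(=O)[C@:9]1(C)[C@H:8]2OC(=O)[C@H:4]([CH:5]=[CH:3]2)[CH2:6]1` really mean, when one saddle point seems to carry several numbers?

Let us begin with the bonds. C4-C6 forms and C8-C9 forms, and as drawn nothing is cut outright. Look at the two molecules on the left. In the pyrone ring, C4 sits next to the carbonyl carbon and C8 next to the ring oxygen. C6 is the methylene end of the alkene, and C9 carries a methyl group and the dimethylamide group. Inside the ring, C4-C5 drops to a single bond, as does C3-C8, while C5-C3 rises to a double bond. C6-C9 drops to a single bond too. The ring oxygen and the carbonyl group stay on in the product as a bridge between C4 and C8.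

The step drawn here, read from left to right, is a Diels-Alder reaction of a 2-pyrone with an alkene.

Three questions are now open. How high does the saddle point of this step stand above the two starting molecules? How far does that height move when the energy of the same geometries is worked out by other methods? And where does the step lead once the two new bonds stand?

A barrier is a difference between two energies, and its terms have to be named before any number can mean something. Let us name them: barriers are counted from the separated molecules; unless something else is named they are given in electronic energy, in the gas phase, at ωB97M-V/def2-TZVP//B3LYP-D3(BJ)/def2-SVP.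

In the saddle point in question, the amide carbonyl group is turned s-trans to the reacting C6-C9 double bond. For this saddle point the calculation gives a barrier of 21.5 kcal/mol in electronic energy above the separated molecules at ωB97M-V/def2-TZVP//B3LYP-D3(BJ)/def2-SVP in the gas phase.

Now keep the geometries and change the method for the energy alone. Set side by side, on the geometries optimised at B3LYP-D3(BJ)/def2-SVP, the saddle point's and those of the minima on both sides, the barrier in electronic energy above the separated molecules in the gas phase comes to 17.3 kcal/mol at B3LYP-D3(BJ)/def2-SVP, 17.5 kcal/mol at M06-2X/6-31G(d), 18.4 kcal/mol at PBE0-D3(BJ)/def2-TZVP, 20.5 kcal/mol at ωB97X-D/def2-SVP and 21.5 kcal/mol at ωB97M-V/def2-TZVP.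

Take the method that produced the geometries as the reference for each shift. Set against B3LYP-D3(BJ)/def2-SVP, M06-2X/6-31G(d)//B3LYP-D3(BJ)/def2-SVP moves the barrier, counted from the separated molecules, by 0.2 kcal/mol, which counts as about the same, both in electronic energy in the gas phase. Next, set against B3LYP-D3(BJ)/def2-SVP, PBE0-D3(BJ)/def2-TZVP//B3LYP-D3(BJ)/def2-SVP raises the barrier, counted from the separated molecules, by 1.1 kcal/mol, both in electronic energy in the gas phase. Then, set against B3LYP-D3(BJ)/def2-SVP, ωB97X-D/def2-SVP//B3LYP-D3(BJ)/def2-SVP raises the barrier, counted from the separated molecules, by 3.2 kcal/mol, both in electronic energy in the gas phase.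

That leaves the last question, where the step leads. The step has a reaction energy in electronic energy between the minima at the two ends of the path at B3LYP-D3(BJ)/def2-SVP in the gas phase that comes to -14.5 kcal/mol. The calculation finds a reaction energy in electronic energy between the minima at the two ends of the path at ωB97M-V/def2-TZVP//B3LYP-D3(BJ)/def2-SVP in the gas phase that comes to -22.0 kcal/mol.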